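The step joins two small molecules: `C[N+:2](=[CH2:9])[CH2-:5].c1coc(C[C:3]#[CH:7])n1>>C[N:2]1[CH2:9][CH:7]=[C:3](Cc2ncco2)[CH2:5]1`. In `C[N+:2](=[CH2:9])[CH2-:5]`, the central atom N2 carries a methyl group and the formal positive charge. It is double-bonded to C9, a methylene carbon, and single-bonded to C5, a methylene end that bears the formal negative charge. N2 stands between C9 and C5, so the two reacting carbons of this partner are separated by one atom. In `c1coc(C[C:3]#[CH:7])n1`, C7 and C3 are joined by a triple bond. C7 is the terminal carbon and carries one hydrogen; C3 carries a methylene group. That methylene group leads on to an oxazole ring of five atoms, attached through the carbon between its oxygen and its nitrogen. The oxazole ring stands unchanged on the right-hand side of the drawing.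

The step drawn here, read from left to right, is a 1,3-dipolar cycloaddition of an azomethine ylide to an alkyne. Two bonds form, C9-C7 and C5-C3. Each methylene carbon of `[CH2:9]=[N+:2]([CH2-:5])C` meets one carbon of the triple bond: C9 meets C7, and C5 meets C3. The new ring holds N2, C9, C7, C3 and C5, and the methyl group stays on N2. C9-N2 drops to a single bond. C7-C3, drawn triple on the left, is drawn double on the right, with the hydrogen on C7 and the methylene group on C3 in their old places. N2 and C5 carry no formal charge in the drawn product.

In what follows, unless the sentence names something else, read every energy as electronic energy at B3LYP-D3(BJ)/def2-SVP in the gas phase and every barrier as measured from the complex of the two partners. Here, by bond order is meant the Wiberg bond order in the IAO basis. Where on the path does the transition state lie? The transition state comes at 24% of the stretch of the path in which the bonds change. The atoms to look at are C9 and C7, and C5 and C3: 24% of the way along the stretch of the path in which the bonds change, the electronic energy at B3LYP-D3(BJ)/def2-SVP in the gas phase lies 2.8 kcal/mol above the complex of the two partners; C9-C7 measures 2.53 Å (bond order 0.20), C5-C3 measures 2.54 Å (0.19). The calculation puts the climb at a 2.8 kcal/mol barrier at B3LYP-D3(BJ)/def2-SVP in the gas phase, in electronic energy, above the complex of the two partners. Beside it stands a 3.9 kcal/mol barrier at ωB97M-V/def2-TZVP//B3LYP-D3(BJ)/def2-SVP in the gas phase, in electronic energy, above the complex of the two partners. Judged by how far the bond changes have come at the transition state, 17% on average (under 40% early, over 60% late), the transition state is early; the per cent of the stretch says where it lies on the way, which is another measure.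

Do C9-C7 and C5-C3 change together, or one after the other? Along the path C9-C7 and C5-C3 change together. At the transition state, C9-C7 and C5-C3 are about equally far along. Along the path the bonds change in one stage. C9-C7 is half changed at 49% of the stretch of the path in which the bonds change, and C5-C3 is half changed at 50% of that stretch. The same two pairs of carbons, C9 with C7 and C5 with C3, come up again: 50% of the way along the stretch of the path in which the bonds change, the electronic energy at B3LYP-D3(BJ)/def2-SVP in the gas phase lies 5.7 kcal/mol below the complex of the two partners; C9-C7 measures 2.20 Å (bond order 0.53), C5-C3 measures 2.21 Å (0.51). The path goes on beyond the point at 50% of that stretch: the energy there is still 74.2 kcal/mol above the minimum at the product end of the path. The calculation gives a -79.9 kcal/mol reaction energy at B3LYP-D3(BJ)/def2-SVP in the gas phase, in electronic energy, between the minima at the two ends of the path.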